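Here is the problem as it is set. We take `C[c:5]1[c:6](O)o[cH:1][c:4]1O>>C[C:5]1=[C:4](O)[CH:1]2O[C:6]21O` at B3LYP/def2-SVP on geometries from B3LYP-D3(BJ)/def2-SVP, in the gas phase. What is the barrier, as electronic energy, counted from the minimum at the reactant end of the path? And how long is C6-C1 at the transition state?

Let us read the drawing. C6 and C1 are the two ring carbons that flank the ring oxygen, and the C6-C1 bond forms across the ring. That leaves a three-membered ring of C6, C1 and the oxygen, fused to a four-membered carbon ring.

What would we expect from the structures alone? The forecaster reasoned that the bicyclic product should lie very high above the furan, and that its reopening should cost little. The forward barrier should then be that climb plus a small remainder, trimmed slightly for the two hydroxy groups. With such a climb, the forecaster expected a late transition state, with the new bond already well along.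

Now the numbers this level gives. On the energy: the blind forecast of 82.0 kcal/mol for the barrier in electronic energy above the minimum at the reactant end of the path at B3LYP/def2-SVP//B3LYP-D3(BJ)/def2-SVP in the gas phase came out 1.0 kcal/mol too low, which counts as a hit. The saddle point has a single imaginary frequency of 504i cm-1, and C6-C1 makes up 100% of the motion in the imaginary mode. On the distance: the blind forecast of 1.95 Å for C6-C1 at the transition state came out 0.06 Å too long, which counts as a hit. As for the position on the path, this is an early transition state, and C6-C1 has come 40% of the way from its reactant to its product Wiberg bond order at the transition state. By this measure, the transition state comes earlier than the forecaster expected.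

To sum up, the barrier is 83.0 kcal/mol in electronic energy, counted from the reactant, at B3LYP/def2-SVP in the gas phase. At the saddle point C6-C1 is 1.89 Å.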